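At the reactant end of the path, before any bond has started to change, we have one molecule, and the arrow takes it to two: `CC(C)C[CH2:2][C:5](=O)[N:4]=[N+:7]=[N-:8]>>CC(C)C[CH2:2][N:4]=[C:5]=O.[N:7]#[N:8]`. The step drawn here, read from left to right, is a Curtius rearrangement.

Take the left side the way a synthetic chemist reads it. The molecule is an acyl azide with six carbons in all: a carbonyl carbon, C5, stands at one end of the chain, and the azide unit is attached to C5 through N4. The azide runs N4, N7, N8, with a formal plus charge on N7 and a formal minus charge on N8. C5 bears the carbonyl oxygen and has C2 and N4 as its other two neighbours. N4 bears no hydrogen; its neighbours are C5 and N7. C2 is a plain methylene carbon: it carries two hydrogens and is joined to another methylene, which leads on to a carbon bearing two methyl groups. That branch point stands two bonds away from C2.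

The right side has two molecules. One is the isocyanate, in which N4 sits between C2 and C5 and C5 keeps its oxygen. The other is a nitrogen molecule made of N7 and N8. All six carbons stay in the isocyanate, and both formal charges are gone.

Now read across the arrow. C2 leaves C5 and ends up on N4. One new bond forms, C2-N4. Two bonds break: C2-C5, which joins the alkyl chain to the carbonyl carbon, and N4-N7, which joins the two outer nitrogens to the rest of the molecule. Two other bonds stay in place and change in order: C5-N4 rises to a double bond, and N7-N8 rises to a triple bond. The carbon-oxygen double bond is drawn alike on both sides, and the chain beyond C2 is untouched.

A path was followed from the saddle point down to both ends of this step. The question now is where on that path the saddle point lies, judged by the three bonds C2-N4, C2-C5 and N4-N7, and where that place stands among steps of the same class.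

At B3LYP-D3(BJ)/def2-SVP in the gas phase: electronic energies, counted from the minimum at the reactant end of the path; a bond's progress is the share made of its change in Wiberg bond order between the path's two ends. 35.3 kcal/mol up to the saddle point, -46.2 kcal/mol from end to end of the path. At the saddle point C2-N4 measures 2.18 Å (bond order 0.16), C2-C5 measures 1.59 Å (bond order 0.78) and N4-N7 measures 1.81 Å (bond order 0.47). There the three forming and breaking bonds have come 35% of their way on the mean; in its class, 165 steps computed alike, the median is 35% and eight of ten lie between 33% and 36%: this step lies at that median. These steps split at their median reaction energy, -47.7 kcal/mol: the more downhill half has its saddle points at a median of 35%, the other half at 35%: in this class the two halves do not part clearly; this step is of the less downhill half. From class to class: of the 87 classes computed alike, the third whose median reaction energies are the most downhill (-107.9 kcal/mol to -31.5 kcal/mol) has its classes' saddle points at a median of 27%, the middle third 39%, the third at the uphill end (-9.5 kcal/mol to +39.7 kcal/mol) 51%; this step's class, at -47.7 kcal/mol, is of the first third; for related steps textbooks know this direction, the more downhill the earlier the saddle point, as the Hammond postulate. With the geometries unchanged, a better level, ωB97M-V/def2-TZVP, gives this step a barrier of 26.9 kcal/mol. For steps of this kind ωB97M-V/def2-TZVP puts the reaction energy about 8 kcal/mol lower than B3LYP-D3(BJ)/def2-SVP does, which would make it about -54 kcal/mol for this step. At ωB97M-V/def2-TZVP the median reaction energy for this step's class would be about -56 kcal/mol in place of -47.7 kcal/mol.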